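`CC[C:1]#[N+:8][O-:7].CO/[CH:3]=[CH:9]/C=O`

Let us draw the ring of five atoms in which the bonds change: C1, N8 and O7 come from `CC[C:1]#[N+:8][O-:7]`, while C3 and C9 come from `CO/[CH:3]=[CH:9]/C=O`. We join the ends. C1-C3 forms and O7-C9 forms, and that closes the ring of `CC[C:1]1=[N:8][O:7][C@H:9](C=O)[C@H:3]1OC`. In the drawing C1-N8 drops to a double bond and C3-C9 drops to a single bond. The ethyl group stays on C1, the methoxy group on C3 and the aldehyde group on C9. At the computed saddle point the aldehyde carbonyl group is s-cis to the reacting C3-C9 double bond.

Now somebody asks us for the barrier. Which barrier do we mean? In which kind of energy do we quote it, and from which starting point do we count? We fix a convention before we write anything: what follows is electronic energy at ωB97M-V/def2-TZVP on geometries from B3LYP-D3(BJ)/def2-SVP in the gas phase wherever nothing else is named, with each barrier counted from the separated molecules. Under that convention the calculation finds a 16.7 kcal/mol barrier in electronic energy above the separated molecules at ωB97M-V/def2-TZVP//B3LYP-D3(BJ)/def2-SVP in the gas phase.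

We walk through the kinds of energy one at a time. With the vibrational ground level included we write down a 17.3 kcal/mol barrier in electronic energy with zero-point energy above the separated molecules at ωB97M-V/def2-TZVP//B3LYP-D3(BJ)/def2-SVP in the gas phase. The thermal step after that leaves us with a 16.8 kcal/mol barrier in enthalpy above the separated molecules at ωB97M-V/def2-TZVP//B3LYP-D3(BJ)/def2-SVP in the gas phase. What does the free energy do to a step in which two molecules become one? Here the same saddle point stands for a 30.0 kcal/mol barrier in free energy (harmonic, 1 atm) above the separated molecules at ωB97M-V/def2-TZVP//B3LYP-D3(BJ)/def2-SVP in the gas phase. On the geometry level itself, going from electronic energy to free energy (harmonic, 1 atm) at B3LYP-D3(BJ)/def2-SVP in the gas phase raises the barrier, counted from the separated molecules, by 13.3 kcal/mol. How do we handle the softest vibrations? Treating them the other way, we get a 30.7 kcal/mol barrier in free energy (low modes after Grimme, 1 atm) above the separated molecules at ωB97M-V/def2-TZVP//B3LYP-D3(BJ)/def2-SVP in the gas phase.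

Then comes the standard state. The standard state of a free energy for dissolved species is a reference concentration of one mole per litre, in place of the reference pressure used for a gas. Converted to that reference, the harmonic value becomes a 28.1 kcal/mol barrier in free energy (harmonic, 1 M) above the separated molecules at ωB97M-V/def2-TZVP//B3LYP-D3(BJ)/def2-SVP in the gas phase.

The other question is still open on the board: from where do we count? The two partners form a complex on their way to the saddle point, and that complex is a starting point of its own. Counting from it, we find a 22.5 kcal/mol barrier in electronic energy above the complex of the two partners at ωB97M-V/def2-TZVP//B3LYP-D3(BJ)/def2-SVP in the gas phase. In free energy the computed figure from that zero is a 24.6 kcal/mol barrier in free energy (harmonic, 1 atm) above the complex of the two partners at ωB97M-V/def2-TZVP//B3LYP-D3(BJ)/def2-SVP in the gas phase. How far apart do the two zeros lie on the geometry level? There, counted from the complex of the two partners the barrier in electronic energy at B3LYP-D3(BJ)/def2-SVP in the gas phase is 9.0 kcal/mol higher than counted from the separated molecules. The depth of the complex is no sharp number here: in a double-zeta basis close partners borrow each other's basis functions, and that lowers both the complex and the transition state by a few kcal/mol against the separated molecules.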